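`C/[CH:8]=[CH:2]/[CH:5]=[CH:4]/C#N.FC(F)(F)[CH:1]=[O:9]>>C[C@H:8]1[CH:2]=[CH:5][C@@H:4](C#N)[O:9][C@H:1]1C(F)(F)F`

`CO/[CH:4]=[CH:5]/[CH:2]=[CH:8]/C.FC(F)(F)[CH:1]=[O:9]>>CO[C@H:4]1[CH:5]=[CH:2][C@@H:8](C)[C@@H:1](C(F)(F)F)[O:9]1`

As drawn, from left to right, either reaction is a hetero-Diels-Alder reaction of a diene with a heterodienophile.

One group differs between these two, and it is the group on C4: a cyano group in the cyano member, a methoxy group in the methoxy member, attached through its oxygen. Everything else is shared. The four-carbon diene runs C8, C2, C5, C4, with double bonds drawn at C8-C2 and C5-C4 and a methyl group on C8. The partner is trifluoroacetaldehyde in both cases: C1 is double-bonded to O9 and carries a trifluoromethyl group and a hydrogen. Bond changes, the same for both members: C8-C1 forms and C4-O9 forms, two new bonds that close the ring. Nothing is drawn as breaking outright. C8-C2, C5-C4 and C1-O9 each drop to a single bond, and C2-C5 rises to a double bond. The varied group sits directly on a reacting atom: C4 is the carbon that takes on the new bond to O9. Products: each is a six-membered ring of C8, C2, C5, C4, O9 and C1, with O9 as the one ring oxygen and C2-C5 as the one ring double bond. C8 keeps the methyl group, C1 the trifluoromethyl group, and C4 the cyano or methoxy group.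

Each structure is optimised at B3LYP-D3(BJ)/def2-SVP, and the harmonic frequencies are computed on it at the same level; a gap is called only where it is larger than 1.0 kcal/mol; the zero of both barriers is the separated molecules; every barrier below is computed at B3LYP-D3(BJ)/def2-SVP in the gas phase; a free energy here means 298.15 K and an ideal gas at 1 atm for every molecule; the free energy, unlike the electronic energy, counts that two separate molecules give up free motion to reach one saddle point. For the cyano member the barrier in electronic energy is 16.5 kcal/mol, for the methoxy member it is 4.5 kcal/mol, a gap of 12.0 kcal/mol with the methoxy member as the lower. In free energy, the cyano member has a barrier of 32.6 kcal/mol and the methoxy member one of 20.6 kcal/mol; the methoxy member's is the lower by 12.0 kcal/mol. Between electronic energy and free energy the two barriers move by +16.1 kcal/mol (the cyano member) and +16.1 kcal/mol (the methoxy member): taken as the methoxy member's barrier less the cyano member's, the gap is -12.0 kcal/mol before the change and after, no move to the tenth. Across 509 counted pairs of 516 reactions in this class, the same change of the kind of energy moves a barrier by 15.2 kcal/mol in the median and a pair's gap by 0.4 kcal/mol, sizes without sign; eight of ten gaps move by 0.7 kcal/mol or less; where the gap is called in electronic energy, in 357 pairs, the order holds in free energy in 325, turns in none and is too close to call in 32; this pair is among those counted. For a further pair of this class, the gap in electronic energy carries over to free energy as it is, within 0.7 kcal/mol in eight cases of ten; the barriers themselves move at least twice as far: 15.2 kcal/mol in the median against 0.4 kcal/mol; the 0.7 kcal/mol comes from the spread of the gaps' moves and holds nothing of the error of the harmonic treatment. Worked on this pair: a move of 0.0 kcal/mol, within the 0.7 kcal/mol that eight of ten keep; the methoxy member has the lower barrier in electronic energy and in free energy alike: the order holds.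

How often such an estimate holds was counted on some computed cases of the class; for further cases it may hold less often.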